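`Br[C:5]([CH:6]=[CH2:2])=[CH2:9].CC(C)[CH:3]=[O:7]`

On one side stands the diene `C=CC(=C)Br`, the same in all seven members, with the labels `Br[C:5]([CH:6]=[CH2:2])=[CH2:9]`. C2 and C9 are its two terminal methylene carbons, C6 bears one hydrogen and C5 bears the bromine. The bromine thus sits on the atom next to C9, and C6 lies between C5 and C2. On the other side stands an aldehyde, with C3 as its carbonyl carbon and O7 as its oxygen. The group that varies sits directly on C3. The aldehydes are `CC(C)[CH:3]=[O:7]` in the isopropyl member, `O=CC(F)(F)F` in the trifluoromethyl member, `O=CC1CC1` in the cyclopropyl member, `COC(=O)C=O` in the methoxycarbonyl member, `COCC=O` in the methoxymethyl member, `CCC=O` in the ethyl member and `CC=O` in the methyl member.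

How do these groups sort as drawn? In the methyl, ethyl, isopropyl and cyclopropyl members, the atom joined to C3 is a carbon with nothing but carbon and hydrogen around it. The isopropyl and cyclopropyl groups are branched at that atom, and in the cyclopropyl group it belongs to a three-membered ring. In the methoxymethyl member the atom joined to C3 is a methylene carbon that carries an oxygen. In the trifluoromethyl member that atom carries three fluorines. In the methoxycarbonyl member it is itself a carbonyl carbon, with a methoxy oxygen on it.

What happens in every member? Two bonds form, C2-C3 and C9-O7, and the reacting atoms make a ring of six atoms at the transition state. C6-C5 rises to a double bond. C2-C6 drops to a single bond, C5-C9 drops to a single bond and C3-O7 drops to a single bond. The isopropyl member can stand for the numbering: `Br[C:5]([CH:6]=[CH2:2])=[CH2:9].CC(C)[CH:3]=[O:7]>>CC(C)[C@@H:3]1[CH2:2][CH:6]=[C:5](Br)[CH2:9][O:7]1`. Its product `CC(C)[C@@H:3]1[CH2:2][CH:6]=[C:5](Br)[CH2:9][O:7]1` is a six-membered ring holding one oxygen, with the bromine on C5 and the varied group on C3, beside O7.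

What should the group on C3 do to the barrier? The forecaster reasoned that a carbonyl would be a poor partner for such a diene unless it was made electron-poor. It expected the barrier to depend on how strongly the group pulled electron density out of the carbon-oxygen double bond, and it expected the room a group took up near C3 to add a secondary penalty. The forecaster judged the trifluoromethyl group to be the strongest inductive withdrawer and compact, and it expected the lowest barrier there. The methoxycarbonyl member should come next, with conjugation lowering the empty orbital of the carbonyl. The methoxymethyl member should follow, with a weak pull through its oxygen. Among the plain alkyl groups the forecaster thought that size would set the order: methyl, then ethyl, then isopropyl. The cyclopropyl member should have the highest barrier of all, since its ring would donate density into the carbon-oxygen double bond and it would be branched at the attachment atom.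

How high are the barriers? What follows is electronic energy at ωB97M-V/def2-TZVP on geometries from B3LYP-D3(BJ)/def2-SVP in the gas phase wherever nothing else is named, with each barrier counted from the separated molecules. The blind forecast that the barriers would rise in the order the trifluoromethyl member, the methoxycarbonyl member, the methoxymethyl member, the methyl member, the ethyl member, the isopropyl member and the cyclopropyl member holds as far as the calculation tells them apart: in rising order of the barrier in electronic energy above the separated molecules at ωB97M-V/def2-TZVP//B3LYP-D3(BJ)/def2-SVP in the gas phase: the trifluoromethyl member, 18.7 kcal/mol, and the methoxycarbonyl member, 19.2 kcal/mol, about the same; the methoxymethyl member, 23.3 kcal/mol; the isopropyl member, 27.0 kcal/mol, and the methyl member, 27.5 kcal/mol, and the ethyl member, 27.9 kcal/mol, about the same; the cyclopropyl member, 29.3 kcal/mol. The seven members cover a range of 10.6 kcal/mol between the lowest and the highest value of the barrier in electronic energy above the separated molecules at ωB97M-V/def2-TZVP//B3LYP-D3(BJ)/def2-SVP in the gas phase in the series. The functional of the geometries yields a range of 11.7 kcal/mol between the lowest and the highest value of the barrier in electronic energy above the separated molecules at B3LYP-D3(BJ)/def2-SVP in the gas phase in the series.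

How far have the new bonds come at the top of the climb? By bond order is meant the Wiberg bond order in the IAO basis, by charge the IAO charge, at B3LYP-D3(BJ)/def2-SVP. Three members serve for this question. The two forming bonds have made 39% of their change in bond order on average at the transition state of the trifluoromethyl member, and the transition state of the trifluoromethyl member is early. The two forming bonds have made 41% of their change in bond order on average at the transition state of the methoxycarbonyl member, and the transition state of the methoxycarbonyl member is central. The two forming bonds have made 44% of their change in bond order on average at the transition state of the cyclopropyl member, and the transition state of the cyclopropyl member is central.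

How evenly do C2-C3 and C9-O7 change? In rising order of the synchronicity at the transition state: the trifluoromethyl member, 0.83; the methoxymethyl member, 0.90, and the ethyl member, 0.91, and the isopropyl member, 0.93, and the methyl member, 0.93, and the cyclopropyl member, 0.94, and the methoxycarbonyl member, 0.95, about the same. For one member the calculation settles the pair: at the transition state of the methoxycarbonyl member, C2-C3 and C9-O7 are about equally far along.

Now the reaction energies. In rising order of the reaction energy in electronic energy between the separate, relaxed molecules of the two sides at ωB97M-V/def2-TZVP//B3LYP-D3(BJ)/def2-SVP in the gas phase: the trifluoromethyl member, -36.5 kcal/mol; the methoxycarbonyl member, -33.5 kcal/mol; the methoxymethyl member, -30.8 kcal/mol; the methyl member, -28.2 kcal/mol, and the isopropyl member, -28.1 kcal/mol, and the ethyl member, -27.9 kcal/mol, about the same; the cyclopropyl member, -25.5 kcal/mol. Does the reaction energy go along with the barrier here? Among the seven members, in every pair that differs in both, the lower barrier in electronic energy above the separated molecules at ωB97M-V/def2-TZVP//B3LYP-D3(BJ)/def2-SVP in the gas phase goes with the lower reaction energy between the separate, relaxed molecules of the two sides.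

Next comes the charge on the aldehyde carbon. In rising order of the charge on C3 at the transition state: the methoxycarbonyl member, 0.11 e, and the trifluoromethyl member, 0.11 e, about the same; the cyclopropyl member, 0.17 e, and the isopropyl member, 0.17 e, and the methoxymethyl member, 0.17 e, and the ethyl member, 0.18 e, and the methyl member, 0.18 e, about the same. Among the other reacting atoms of one member the calculation has -0.28 e on C2 at the transition state of the trifluoromethyl member, -0.14 e on C9 and -0.42 e on O7. Beside them stand -0.29 e on C2 at the transition state of the cyclopropyl member, -0.13 e on C9 and -0.43 e on O7. Does the charge on C3 go along with the barrier here? Among the seven members, in every pair that differs in both, the lower barrier in electronic energy above the separated molecules at ωB97M-V/def2-TZVP//B3LYP-D3(BJ)/def2-SVP in the gas phase goes with the less positive charge on C3 at the transition state; in seven further pairs the barrier differs though that charge does not.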